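In `C[C@@:8](N)([CH:7]=O)[C:5](O)=[O:2]` the stereogenic carbon C8 bears four groups: a methyl group, an amino group, the aldehyde carbon C7 and the carboxyl carbon C5. The whole step, with the same labels, is `C[C@@:8](N)([CH:7]=O)[C:5](O)=[O:2]>>C/[C:8](N)=[C:5](/O)[O:2][CH:7]=O`. The bonds that change in this step: a carbon-oxygen bond forms, a carbon-carbon bond breaks, a carbon-carbon single bond becomes a double bond and a carbon-oxygen double bond becomes a single bond; the members of its class, steps that start from one molecule, drawn from two public data sets and recomputed here, share this pattern. The sorting looks at the changing bonds and at which of them share an atom, at nothing beyond in the molecule; the members hold up to 10 non-hydrogen atoms. The reactant is an alpha-amino acid with C8 as its alpha carbon. C7 bears one hydrogen and a doubly bonded oxygen, and C8 is its one further neighbour. O2 is the doubly bonded oxygen of the carboxyl group, and a hydroxyl group stands beside it on C5. C5 and C7 are both attached to C8, which places O2 three bonds from C7 along the path through C5 and C8. The new bond C7-O2 joins the aldehyde carbon to that carboxyl oxygen, and C8-C7 breaks in the same step. At the saddle point the reacting atoms C5, O2, C7 and C8 form a ring of four atoms. C5-O2 drops to a single bond, and C8-C5 rises to a double bond. In the product C8 bears the methyl and amino groups at one end of that double bond, C5 bears the hydroxyl group and O2 at the other, and O2 carries the formyl group. In this class one molecule passes through the saddle point; its barriers here are measured from the minimum at the reactant end of the path, at B3LYP-D3(BJ)/def2-SVP, gas phase, on that level's own geometries and harmonic frequencies. Zero-point energy is what a molecule's vibrations keep at absolute zero; a barrier takes in its change from starting point to saddle point. This step's barrier is 58.4 kcal/mol in electronic energy and 56.5 kcal/mol with zero-point energy: a correction of -1.9 kcal/mol. 244 steps of the class are counted: their median correction is -2.4 kcal/mol, and four of five run from -3.3 kcal/mol to -1.3 kcal/mol; this step's correction lies inside that range. To estimate a further step of this class, take 2.4 kcal/mol off its electronic barrier and expect to be within 1.1 kcal/mol, as for at least four in five counted steps. Tried on this step: 58.4 kcal/mol with 2.4 kcal/mol taken off comes to 56.0 kcal/mol; the calculation gives 56.5 kcal/mol: 0.5 kcal/mol off, inside the margin.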